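`COC(OC)[C@H](C)[c:1]1[n:9][s:5][c:8](=O)[o:2]1>>COC(OC)[C@H](C)[C:1]#[N+:9][S-:5].O=[C:8]=[O:2]`

`C[C@@H](C=O)[c:1]1[n:9][s:5][c:8](=O)[o:2]1>>C[C@@H](C=O)[C:1]#[N+:9][S-:5].O=[C:8]=[O:2]`

Each of the two reactions drawn here, read from left to right, is a loss of carbon dioxide from a 1,3,4-oxathiazol-2-one to a nitrile sulfide.

Same in both: a five-membered ring with one carbonyl and one side chain. Going round it, the atoms are C1, N9, S5, C8 and O2, with O2 closing back onto C1. C8 holds the carbonyl oxygen outside the ring, and C1 holds the side chain. Two bonds break, C1-O2 and S5-C8, and the drawing has no new bond between atoms that were apart. The side chain starts at a stereocentre bonded to C1, which also has a hydrogen and a methyl group. Its fourth substituent is the one change. In the dimethoxymethyl member it is a carbon with one hydrogen and two methoxy groups; in the formyl member it is a carbon with one hydrogen and a doubly bonded oxygen. The changed group is on no atom that loses a bond and next to none: one carbon separates it from C1. None of its own bonds changes in the drawing. Each member gives carbon dioxide, built from C8, O2 and the carbonyl oxygen; C8-O2 rises to a double bond. The other product is a nitrile sulfide: C1 keeps the side chain and is triple-bonded to N9, N9 carries a formal plus charge, and S5 carries a formal minus charge at the chain end.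

A gap is called only where it is larger than 1.0 kcal/mol; one set of geometries, from the gas phase, serves both media; the two barriers have the same kind of zero: the reactant at its lowest located minimum; the barriers are given in electronic energy, all of them at B3LYP-D3(BJ)/def2-SVP. For the dimethoxymethyl member the barrier in the gas phase is 31.0 kcal/mol, for the formyl member it is 33.4 kcal/mol; the dimethoxymethyl member's is the lower by 2.4 kcal/mol. In a conductor-like polarizable continuum model of acetonitrile one finds a barrier of 30.2 kcal/mol for the dimethoxymethyl member and of 31.4 kcal/mol for the formyl member; between the two lies a gap of 1.2 kcal/mol, the dimethoxymethyl member being the lower. The change from the gas phase to the conductor-like model of acetonitrile moves the dimethoxymethyl member's barrier by -0.8 kcal/mol and the formyl member's by -2.0 kcal/mol; the gap, the formyl member's barrier less the dimethoxymethyl member's, goes from +2.4 kcal/mol to +1.2 kcal/mol: a move of 1.2 kcal/mol. Among 189 counted pairs that 157 reactions of the class form, by size, the median move is 1.1 kcal/mol for a barrier and 0.5 kcal/mol for a gap, and eight gaps of ten move by 1.3 kcal/mol or less; 73 of the pairs have a gap that is called in the gas phase: in the conductor-like model of acetonitrile the order is kept in 51 of these, turned round in none and too close to call in 22; this pair is one of those counted. If a further pair of this class is in question, carry the gap over from the gas phase to the conductor-like model of acetonitrile unchanged and allow 1.3 kcal/mol, which covers eight cases of ten; a barrier by itself moves by 1.1 kcal/mol in the median, at least twice as far as a gap (0.5 kcal/mol); these numbers leave aside how near the continuum model comes to the truth. This pair's gap moves by 1.2 kcal/mol, within the allowance of 1.3 kcal/mol; the dimethoxymethyl member has the lower barrier in the gas phase and in the conductor-like model of acetonitrile alike: the order holds.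

How often such an estimate holds was counted on some computed cases of the class; for further cases it may hold less often.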